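What happens to this ring when it gives up dihydrogen, and how much of that can I read from the drawing?

Start with the groups at the reacting atoms, in the drawing itself: `O=C(C(F)(F)F)[C:3]1=[CH:4][CH2:9]O[CH2:8]1>>O=C(C(F)(F)F)[c:3]1[cH:4][cH:9]o[cH:8]1.[H][H]`. As drawn, from left to right, this step is a loss of dihydrogen from a five-membered ring (a 1,4-elimination across the ring).

Take the left side. The reactant is a ring of five atoms with one oxygen and one carbon-carbon double bond in it, and a trifluoroacetyl group stands on the ring at C3. The carbons that give up hydrogen are C8 and C9, the two methylene carbons on either side of the ring oxygen. C8 is bonded to C3, the carbon bearing that group. C9 is bonded to C4, which bears one hydrogen and no group.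

Now the right side, where two molecules stand. One is a furan ring with the trifluoroacetyl group at C3, and the other is dihydrogen.

Next, take the labels one at a time. H9-H8 is the one bond that forms, and it joins a hydrogen from C9 to a hydrogen from C8. H9-C9 and C8-H8 are the two bonds that break. Each of C8 and C9 carries two hydrogens on the left and one on the right. Inside the ring, C9-C4 rises to a double bond, C3-C8 rises to a double bond, and C4-C3 drops to a single bond.

Energies, geometries and harmonic frequencies alike come from B3LYP-D3(BJ)/def2-SVP, gas phase; both reaction energies are differences between the separate, relaxed molecules of the two sides, product side less reactant side; throughout this class one molecule becomes two. The correction of this step is -7.5 kcal/mol: its reaction energy is 11.8 kcal/mol in electronic energy and 4.3 kcal/mol with zero-point energy. Zero-point energy is what vibrations hold even at absolute zero; where one molecule splits, some of its vibrations turn into translation and rotation of the two parts, which takes from the product side's zero-point energy. Over all 8,144 computed steps in which one molecule becomes two, whatever their class, none larger than 24 non-hydrogen atoms, -3.8 kcal/mol is the median correction, and from -5.0 kcal/mol to -2.4 kcal/mol lie four in five; where no class is known, take 3.8 kcal/mol off the electronic reaction energy and keep a margin of 1.4 kcal/mol. For the 210 steps counted in this class alone the correction has a median of -7.7 kcal/mol and spans -8.9 kcal/mol to -7.6 kcal/mol in four cases of five; the step told here stands over that range. On a further step of the class the estimate of the reaction energy with zero-point energy is its electronic reaction energy less 7.7 kcal/mol, give or take 1.2 kcal/mol (how far that range reaches from its median); the margins told here describe the correction's spread, not the reaction energy's accuracy. On this step, by the count of molecules alone, 11.8 kcal/mol less 3.8 kcal/mol gives 8.0 kcal/mol, 3.7 kcal/mol from the computed 4.3 kcal/mol: outside the count's margin of 1.4 kcal/mol. The class's rule, worked likewise: 11.8 kcal/mol less 7.7 kcal/mol gives 4.1 kcal/mol, 0.2 kcal/mol from the computed 4.3 kcal/mol, inside the class's margin of 1.2 kcal/mol; the nearer estimate is the class's; since the class's margin is the longer side of the class's range, a step beyond the end nearer the median can still lie inside that margin.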